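Shown `[CH:6]#[N+:5][NH-:1].C[C:7](C)=[CH:4]CC#N>>C[C:7]1(C)[NH:1][N:5]=[CH:6][C@@H:4]1CC#N`, the forecaster reasoned that two new bonds and a new ring would release a great deal of energy. As drawn, from left to right, this step is a 1,3-dipolar cycloaddition of a nitrile imine to an alkene. Partner A is `[CH:6]#[N+:5][NH-:1]`, which bears N1, N5 and C6, and partner B is `C[C:7](C)=[CH:4]CC#N`, which bears C4 and C7.

In the drawing, C6 joins C4 and N1 joins C7, so a five-membered ring closes. C4-C7 drops to a single bond. In the drawing of partner A, C6 has a triple bond to N5, and in the product those two atoms share a double bond. C7 carries two methyl groups, and C4 carries one hydrogen and the cyanomethyl arm. N1 keeps its hydrogen, and the cyano group at the end of the arm stays untouched.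

The forecaster reasoned that the carbon end of partner A would be the nucleophilic end with the larger orbital coefficient. It expected C6 to attack C4, the more open carbon of the double bond, and also took C4 for the more electrophilic one, probably mistakenly, since the usual polarity of such an alkene gives that role to C7. N1 would then have to reach C7. The forecaster argued that approach to C7 should be hampered because C7 was becoming a quaternary center. It concluded that the transition state should be markedly asynchronous, with C6-C4 the shorter contact and N1-C7 the longer one.

On the height of the climb, the forecaster judged that partner A should distort easily and that the large energy release should keep the basic barrier low. It expected the two methyl groups on C7 to raise the distortion cost and add some repulsion. It thought the cyanomethyl arm on C4 too remote to matter much. The forecaster reasoned that the final barrier should come from balancing that low basic barrier against the penalty from substitution. It expected an early transition state because so much energy should be released, with both forming bonds still long.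

Now to the calculation. Its saddle point carries a single imaginary frequency of 415i cm-1, and along the path the bonds change in one stage. Of the stretching of the two forming bonds in the imaginary mode, C6-C4 makes up 66%.

For the carbon-carbon contact, the calculation has C6-C4 at 1.51 Å at the product end of the path and C6-C4 at 2.28 Å at the transition state. The forecast of 2.20 Å for C6-C4 is 0.08 Å shorter than the calculated value and counts as a hit. The nitrogen-carbon contact shows N1-C7 at 1.49 Å at the product end of the path and N1-C7 at 2.40 Å at the transition state. The forecast of 2.50 Å for N1-C7 is 0.10 Å longer than the calculated value and counts as a hit.

Bond orders are Wiberg bond orders in the IAO basis and charges are IAO charges, at B3LYP-D3(BJ)/def2-SVP. How far have the bonds come at the saddle point? The two new ones show C6-C4 with a bond order of 0.28 at the transition state and N1-C7 with a bond order of 0.22. The bonds present from the start stand at C6-N5 with a bond order of 2.11, C4-C7 with a bond order of 1.59 and N5-N1 with a bond order of 1.48. C6-C4 has made 28% of its change in bond order, and N1-C7 has made 23% of its change in bond order. On average the two forming bonds stand at 25% of their change in bond order, with a synchronicity of 0.90 at the transition state. The blind forecast that the transition state would be early holds: the saddle point is early.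

The two sides of the saddle point carry a net charge of 0.01 e on partner A at the transition state and a net charge of -0.01 e on partner B at the transition state.

Now the energy of the step. What follows is electronic energy at ωB97M-V/def2-TZVP on geometries from B3LYP-D3(BJ)/def2-SVP in the gas phase, with each barrier counted from the separated molecules, wherever nothing else is named. The overall change is a reaction energy of -68.9 kcal/mol at ωB97M-V/def2-TZVP//B3LYP-D3(BJ)/def2-SVP in the gas phase, in electronic energy, between the separate, relaxed molecules of the two sides. On the orbital side, the calculation has the HOMO of partner A at -6.5 eV at B3LYP-D3(BJ)/def2-SVP and the LUMO of partner A at -0.7 eV at B3LYP-D3(BJ)/def2-SVP. Partner B has the HOMO of partner B at -7.1 eV at B3LYP-D3(BJ)/def2-SVP and the LUMO of partner B at -0.1 eV at B3LYP-D3(BJ)/def2-SVP. The gap from the HOMO of partner A to the LUMO of partner B at B3LYP-D3(BJ)/def2-SVP, 6.4 eV, and the gap from the HOMO of partner B to the LUMO of partner A at B3LYP-D3(BJ)/def2-SVP, 6.4 eV, are about the same.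

Distortion and interaction at the saddle point come next: the 12.8 kcal/mol of electronic energy to distort partner A, the 6.6 kcal/mol of electronic energy to distort partner B and the electronic interaction energy of -14.7 kcal/mol between them add up to the barrier of 4.7 kcal/mol in electronic energy above the separated molecules at B3LYP-D3(BJ)/def2-SVP in the gas phase. The climb comes out as a barrier of 8.5 kcal/mol at ωB97M-V/def2-TZVP//B3LYP-D3(BJ)/def2-SVP in the gas phase, in electronic energy, above the separated molecules. The blind forecast of 13.0 kcal/mol for the barrier in electronic energy above the separated molecules at ωB97M-V/def2-TZVP//B3LYP-D3(BJ)/def2-SVP in the gas phase lies 4.5 kcal/mol over the calculated value.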